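`CC(=O)/[CH:8]=[CH:7]/[CH:2]=[CH2:9].C[N:4]=[O:3]>>CC(=O)[C@@H:8]1[CH:7]=[CH:2][CH2:9][O:3][N:4]1C`

`[CH2:8]=[CH:7][CH:2]=[CH2:9].C[N:4]=[O:3]>>C[N:4]1[CH2:8][CH:7]=[CH:2][CH2:9][O:3]1`

The two reactions shown share their class: either one, taken from left to right as drawn, is a hetero-Diels-Alder reaction of a diene with a heterodienophile.

The acetyl member and the hydrogen member have the same partner on the left-hand side: the small nitroso compound with a methyl group on N4 and a double bond N4-O3. Each member pairs it with a chain of four carbons, C8, C7, C2 and C9, drawn with double bonds C8-C7 and C2-C9. On the right-hand side of each stands one molecule, a six-membered ring made of N4, C8, C7, C2, C9 and O3. That ring has two bonds the left-hand side lacks: C8-N4 forms and C9-O3 forms. Of the bonds already there, C8-C7 drops to a single bond, C2-C9 drops to a single bond, and N4-O3 drops to a single bond, while C7-C2 rises to a double bond. The acetyl member and the hydrogen member differ in one group, and it sits on C8, an atom that takes a new bond. In the acetyl member, C8 carries an acetyl group on the left-hand side, at the end of the chain; on the right-hand side that group stands on the ring carbon C8, bonded to N4. In the hydrogen member, a hydrogen holds that place on both sides.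

The level B3LYP-D3(BJ)/def2-SVP and the gas phase are common to the four reaction energies; the same structures, optimised at B3LYP-D3(BJ)/def2-SVP, are used for both kinds of energy, and the harmonic frequencies come from that level; right-hand side less left-hand side, taken between the separate, relaxed molecules of the two sides: that is either member's reaction energy; two reaction energies within 1.0 kcal/mol of each other are too close to call; otherwise the more negative one is named as the lower; in the zero-point-corrected energy each molecule's electronic energy is raised by the zero-point energy of its harmonic vibrations.

For the reaction energy in electronic energy the calculation returns -31.5 kcal/mol for the acetyl member and -36.1 kcal/mol for the hydrogen member: a difference of 4.6 kcal/mol, and the hydrogen member lies lower.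

In the zero-point-corrected energy the reaction energy of the acetyl member is -26.2 kcal/mol and that of the hydrogen member -30.3 kcal/mol: a difference of 4.1 kcal/mol, and the hydrogen member lies lower.

Subtracting the acetyl member's reaction energy from the hydrogen member's gives the energy of a formal exchange: the hydrogen member's reaction forwards, the acetyl member's backwards.

The shifts from electronic energy to the zero-point-corrected energy are +5.3 kcal/mol (the acetyl member) and +5.8 kcal/mol (the hydrogen member); the difference between the two changes by 0.5 kcal/mol, from -4.6 kcal/mol to -4.1 kcal/mol.

For this class the count runs over 479 pairs, which draw on 470 reactions: one reaction energy shifts by 5.2 kcal/mol and a pair's difference by 0.2 kcal/mol (median sizes); in eight pairs out of ten the difference changes by 0.4 kcal/mol at most; a lower member can be named in electronic energy in 337 pairs: in the zero-point-corrected energy the same member is lower in 329, the other in none, and the call is too close in 8; this pair was itself counted.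

If a further pair from the class is to be judged, estimate the difference in the zero-point-corrected energy by the one in electronic energy; eight times out of ten the two lie within 0.4 kcal/mol; the ranking is kept in 329 of 337 ranked pairs; single reaction energies are shifted at least twice as much, 5.2 kcal/mol against 0.2 kcal/mol in the median; agreement between the two settings is counted; the accuracy of the harmonic treatment is a separate matter.

The rule, applied to this pair, misses by 0.5 kcal/mol, outside the 0.4 kcal/mol allowed; the hydrogen member stays the lower member, in electronic energy and in the zero-point-corrected energy.

How often such an estimate holds was counted on some computed cases of the class; for further cases it may hold less often.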